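A: In `CCC(=O)c1ccc(/[N:4]=[C:8](\C)[N:5]=[N+:6]=[N-:3])cc1>>CCC(=O)c1ccc(-[n:4]2[c:8](C)[n:5][n:6][n:3]2)cc1`, N4 carries a benzene ring, and that ring bears a propanoyl group at the opposite position. C8 carries a methyl group and the azide chain: N5 is bound to C8, then comes N6, then N3 at the end. N4 and C8 are joined by a double bond in the reactant.

B: And on the right?

A: A ring of five atoms, four nitrogens and one carbon, with the benzene ring on one nitrogen and the methyl group on the carbon.

B: Which bonds change?

A: N4-N3 forms. C8-N5 gains double-bond character, while N4-C8 and N5-N6 lose it.

A: As drawn, from left to right, this step is an azide-tetrazole ring closure.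

B: And the propanoyl group?

A: It is drawn the same on both sides.

B: What is open, then? How high is the barrier, what is the reaction energy, and by how much does each number differ from level to level?

A: The saddle point and the minima on both sides were optimised at B3LYP-D3(BJ)/def2-SVP, and each other level is a single point on those geometries. The level is B3LYP-D3(BJ)/def2-SVP in the gas phase and the energies are given in electronic energy, unless something else is named; a barrier is counted from the reactant at its lowest located minimum.

B: Start with the barrier at the level of the geometries.

A: The calculation finds a barrier of 16.0 kcal/mol in electronic energy above the reactant at its lowest located minimum at B3LYP-D3(BJ)/def2-SVP in the gas phase.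

B: And the reaction energy?

A: The step has a reaction energy in electronic energy between the separate, relaxed molecules of the two sides at B3LYP-D3(BJ)/def2-SVP in the gas phase that comes to -10.6 kcal/mol.

B: Now the others, one after another.

A: For the barrier, the single points yield a barrier of 14.7 kcal/mol in electronic energy above the reactant at its lowest located minimum at B3LYP/6-31G(d)//B3LYP-D3(BJ)/def2-SVP in the gas phase. The two sides are separated by a reaction energy in electronic energy between the separate, relaxed molecules of the two sides at B3LYP/6-31G(d)//B3LYP-D3(BJ)/def2-SVP in the gas phase that comes to -13.1 kcal/mol.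

B: What is the shift in the barrier?

A: Set against B3LYP-D3(BJ)/def2-SVP, B3LYP/6-31G(d)//B3LYP-D3(BJ)/def2-SVP lowers the barrier, counted from the reactant at its lowest located minimum, by 1.3 kcal/mol, both in electronic energy in the gas phase.

B: And the next one?

A: The step now shows a barrier of 13.5 kcal/mol in electronic energy above the reactant at its lowest located minimum at B3LYP-D3(BJ)/6-31G(d)//B3LYP-D3(BJ)/def2-SVP in the gas phase. Its two sides have a reaction energy in electronic energy between the separate, relaxed molecules of the two sides at B3LYP-D3(BJ)/6-31G(d)//B3LYP-D3(BJ)/def2-SVP in the gas phase that comes to -13.9 kcal/mol.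

B: And the shift?

A: Set against B3LYP-D3(BJ)/def2-SVP, B3LYP-D3(BJ)/6-31G(d)//B3LYP-D3(BJ)/def2-SVP lowers the barrier, counted from the reactant at its lowest located minimum, by 2.5 kcal/mol, both in electronic energy in the gas phase.

B: What comes after that?

A: The calculation arrives at a barrier of 16.4 kcal/mol in electronic energy above the reactant at its lowest located minimum at ωB97M-V/def2-TZVP//B3LYP-D3(BJ)/def2-SVP in the gas phase. For the two sides there is a reaction energy in electronic energy between the separate, relaxed molecules of the two sides at ωB97M-V/def2-TZVP//B3LYP-D3(BJ)/def2-SVP in the gas phase that comes to -16.9 kcal/mol.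

B: How does that barrier stand against the starting level?

A: Set against B3LYP-D3(BJ)/def2-SVP, ωB97M-V/def2-TZVP//B3LYP-D3(BJ)/def2-SVP moves the barrier, counted from the reactant at its lowest located minimum, by 0.5 kcal/mol, which counts as about the same, both in electronic energy in the gas phase.

B: And the remaining one?

A: Its single points yield a barrier of 16.5 kcal/mol in electronic energy above the reactant at its lowest located minimum at ωB97X-D/6-311+G(d,p)//B3LYP-D3(BJ)/def2-SVP in the gas phase. The step then has a reaction energy in electronic energy between the separate, relaxed molecules of the two sides at ωB97X-D/6-311+G(d,p)//B3LYP-D3(BJ)/def2-SVP in the gas phase that comes to -15.6 kcal/mol.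

B: And its shift?

A: Set against B3LYP-D3(BJ)/def2-SVP, ωB97X-D/6-311+G(d,p)//B3LYP-D3(BJ)/def2-SVP moves the barrier, counted from the reactant at its lowest located minimum, by 0.5 kcal/mol, which counts as about the same, both in electronic energy in the gas phase.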